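What barrier does this step have in two kinds of calculation, and what do I allow for on a next step of its class?

Start with the groups on the reacting atoms in `N#CC[C@H:2]1[CH2:4][CH:3]=[N:9]1>>N#CC/[CH:2]=[N:9]\[CH:3]=[CH2:4]`: C2 carries a cyanomethyl group and one hydrogen, C4 is a methylene, C3 carries one hydrogen, and N9 carries nothing beyond its ring bonds. The step drawn here, read from left to right, is a four-electron ring opening of a 1-azetine.

The reactant has one ring of four atoms, running C2, C4, C3, N9 and back to C2. Within that ring the one double bond is C3-N9, and N9 is joined to C2 by a single bond. The cyanomethyl group stands outside the ring: its methylene links C2 to the cyano group, and neither of those two carbons carries a label. C2 is also the one stereocentre as drawn.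

Now the bonds. C4-C2 breaks, and that break opens the ring, so the drawn product is an open chain. No bond forms between atoms that were apart: the links from C2 to N9, from N9 to C3 and from C3 to C4 all remain, and their orders are redrawn. N9-C2 rises to a double bond, C3-N9 drops to a single bond, and C4-C3 rises to a double bond. The C3-N9 bond now stands between two double bonds, C2 keeps its hydrogen and its cyanomethyl group and is no stereocentre any more, and C4 is a terminal methylene end. Each reacting carbon holds the same count of hydrogens on both sides. The cyano group and its methylene are drawn alike in both structures.

Both barriers are electronic energies in the gas phase, counted from the reactant at its lowest located minimum, on geometries from B3LYP-D3(BJ)/def2-SVP. From B3LYP-D3(BJ)/def2-SVP to ωB97M-V/def2-TZVP this step's barrier goes from 38.8 kcal/mol to 42.2 kcal/mol: by +3.4 kcal/mol. Eight of ten of the 328 steps of its class computed alike show a move between +2.7 kcal/mol and +5.3 kcal/mol, with a median of +3.7 kcal/mol: this step lies inside that span. In eight of ten or more of these steps the class's median, added to the barrier at B3LYP-D3(BJ)/def2-SVP, gave the barrier at ωB97M-V/def2-TZVP to within 1.6 kcal/mol: on a next step of the class computed alike allow for that much. For this step too the sum came within the allowance: 42.5 kcal/mol, 0.3 kcal/mol from its barrier at ωB97M-V/def2-TZVP.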